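`CS(=O)(=O)[N:2]=[N+:5]=[N-:3].C[C:6](C1CC1)=[CH2:1]`

Notes on one saddle point, for later.

A methanesulfonyl group sits on N2, one end of the azide `CS(=O)(=O)[N:2]=[N+:5]=[N-:3]`; N5 is the middle nitrogen, and N3, the other end, carries no substituent. The alkene `C[C:6](C1CC1)=[CH2:1]` has a methyl group and a cyclopropyl ring on C6, while C1 is a plain methylene end. The whole step as drawn is `CS(=O)(=O)[N:2]=[N+:5]=[N-:3].C[C:6](C1CC1)=[CH2:1]>>CS(=O)(=O)[N:2]1[N:5]=[N:3][CH2:1][C@@:6]1(C)C1CC1`.

The step drawn here, read from left to right, is a 1,3-dipolar cycloaddition of an azide to an alkene.

Two new bonds have to form: N2-C6 and N3-C1. The sulfonyl-bearing nitrogen therefore ends up on the carbon with the methyl group and the cyclopropyl ring, and N3 on the methylene end. C6-C1 drops to a single bond, and so does N2-N5. The drawn product has a ring of five atoms: N2, N5, N3, C1 and C6.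

At the saddle point, the reacting atoms form a ring of five atoms. That saddle point and the minima on both sides were optimised at B3LYP-D3(BJ)/def2-SVP in the gas phase, which makes this the geometry's own level. Every other level below is a single point on those structures.

How high is the barrier to closing this ring? How far does that number differ from level to level? And what happens to the reaction energy? Unless the sentence names something else, read every energy as electronic energy at B3LYP-D3(BJ)/def2-SVP in the gas phase and every barrier as measured from the separated molecules.

Shifts come ahead of the barriers. The first single point swaps the basis set. Set against B3LYP-D3(BJ)/def2-SVP, B3LYP-D3(BJ)/6-31G(d)//B3LYP-D3(BJ)/def2-SVP lowers the barrier, counted from the separated molecules, by 1.2 kcal/mol; both barriers are in electronic energy in the gas phase. The second returns to the basis set of the geometry's own level and swaps the functional. Set against B3LYP-D3(BJ)/def2-SVP, ωB97X-D/def2-SVP//B3LYP-D3(BJ)/def2-SVP raises the barrier, counted from the separated molecules, by 4.9 kcal/mol; both barriers are in electronic energy in the gas phase. The third swaps both functional and basis set. Set against B3LYP-D3(BJ)/def2-SVP, ωB97M-V/def2-TZVP//B3LYP-D3(BJ)/def2-SVP raises the barrier, counted from the separated molecules, by 7.6 kcal/mol; both barriers are in electronic energy in the gas phase.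

Now the barriers themselves, with the geometry's own level at the head of the list. The calculation gives a 9.1 kcal/mol barrier at B3LYP-D3(BJ)/def2-SVP in the gas phase, in electronic energy, above the separated molecules. The first single point has a 7.9 kcal/mol barrier at B3LYP-D3(BJ)/6-31G(d)//B3LYP-D3(BJ)/def2-SVP in the gas phase, in electronic energy, above the separated molecules. The second comes out with a 14.0 kcal/mol barrier at ωB97X-D/def2-SVP//B3LYP-D3(BJ)/def2-SVP in the gas phase, in electronic energy, above the separated molecules. The third brings a 16.7 kcal/mol barrier at ωB97M-V/def2-TZVP//B3LYP-D3(BJ)/def2-SVP in the gas phase, in electronic energy, above the separated molecules.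

Now the reaction energies, in that same order of levels. The geometry's own level puts the step at a reaction energy of -30.3 kcal/mol at B3LYP-D3(BJ)/def2-SVP in the gas phase, in electronic energy, between the separate, relaxed molecules of the two sides. The first single point has a reaction energy of -30.6 kcal/mol at B3LYP-D3(BJ)/6-31G(d)//B3LYP-D3(BJ)/def2-SVP in the gas phase, in electronic energy, between the separate, relaxed molecules of the two sides. The second comes out with a reaction energy of -36.6 kcal/mol at ωB97X-D/def2-SVP//B3LYP-D3(BJ)/def2-SVP in the gas phase, in electronic energy, between the separate, relaxed molecules of the two sides. The third brings a reaction energy of -31.0 kcal/mol at ωB97M-V/def2-TZVP//B3LYP-D3(BJ)/def2-SVP in the gas phase, in electronic energy, between the separate, relaxed molecules of the two sides.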